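I start with what is drawn: `COc1ccc([C:7]2=[CH:2][C:6](=O)[C:8]2(C)C)cc1>>COc1ccc([C:7]([CH:2]=[C:6]=O)=[C:8](C)C)cc1`. C8 carries two methyl groups. C7 carries the para-methoxyphenyl group. C2 carries one hydrogen, and C6 carries the carbonyl oxygen. The drawn ring on the left has four atoms. C6-C8 breaks. C2-C7 drops to a single bond. C7-C8 rises to a double bond, and so does C6-C2.

As drawn, from left to right, this step is an electrocyclic ring opening of a cyclobutenone to a vinylketene.

Now the energy of it, going by the forecast first. The forecaster reasoned that the main cost would be turning the ring carbonyl into a ketene. The forecaster expected the opening of the small ring to pay part of that back. The forecaster expected the aryl group to conjugate better with the new alkene. The forecaster concluded that these terms should roughly cancel and that the step would come out slightly downhill. The forecaster expected the carbonyl to assist the ring opening. It reasoned that the aryl group and the two methyl groups at C8 should ease the barrier somewhat.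

I need a number now. The level is ωB97M-V/def2-TZVP//B3LYP-D3(BJ)/def2-SVP in the gas phase and the energies are given in electronic energy, unless something else is named; a barrier is counted from the reactant at its lowest located minimum. I begin with the bare electronic energy. The calculation gives a 31.4 kcal/mol barrier in electronic energy above the reactant at its lowest located minimum at ωB97M-V/def2-TZVP//B3LYP-D3(BJ)/def2-SVP in the gas phase. On the barrier, the blind forecast of 27.0 kcal/mol for the barrier in electronic energy above the reactant at its lowest located minimum at ωB97M-V/def2-TZVP//B3LYP-D3(BJ)/def2-SVP in the gas phase came out 4.4 kcal/mol too low.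

That is one number for one saddle point. I go on through the kinds of energy. Zero-point energy goes in next, and I arrive at a 29.8 kcal/mol barrier in electronic energy with zero-point energy above the reactant at its lowest located minimum at ωB97M-V/def2-TZVP//B3LYP-D3(BJ)/def2-SVP in the gas phase. Thermal terms come next, and the computed step has a 29.7 kcal/mol barrier in enthalpy above the reactant at its lowest located minimum at ωB97M-V/def2-TZVP//B3LYP-D3(BJ)/def2-SVP in the gas phase. Then entropy enters, and I write down a 30.0 kcal/mol barrier in free energy (harmonic, 1 atm) above the reactant at its lowest located minimum at ωB97M-V/def2-TZVP//B3LYP-D3(BJ)/def2-SVP in the gas phase.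

The soft vibrations are next. The treatment of low modes after Grimme puts each vibration's entropy between that of a harmonic oscillator and that of a free rotor, closer to the rotor the softer the vibration, while zero-point energy and enthalpy stay harmonic. With that treatment I note a 29.9 kcal/mol barrier in free energy (low modes after Grimme, 1 atm) above the reactant at its lowest located minimum at ωB97M-V/def2-TZVP//B3LYP-D3(BJ)/def2-SVP in the gas phase.

The standard state comes last. The harmonic treatment there has a 30.0 kcal/mol barrier in free energy (harmonic, 1 M) above the reactant at its lowest located minimum at ωB97M-V/def2-TZVP//B3LYP-D3(BJ)/def2-SVP in the gas phase. The low-mode treatment there has a 29.9 kcal/mol barrier in free energy (low modes after Grimme, 1 M) above the reactant at its lowest located minimum at ωB97M-V/def2-TZVP//B3LYP-D3(BJ)/def2-SVP in the gas phase.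

Now I keep the geometries and change the method. On the geometries optimised at B3LYP-D3(BJ)/def2-SVP, the saddle point's and those of the minima on both sides, the barrier in electronic energy above the reactant at its lowest located minimum in the gas phase comes to 28.3 kcal/mol at B3LYP-D3(BJ)/def2-SVP, 28.1 kcal/mol at B3LYP-D3(BJ)/6-31G(d), 27.1 kcal/mol at B3LYP-D3(BJ)/def2-TZVP and 31.4 kcal/mol at ωB97M-V/def2-TZVP. I check each change against the geometry's own level. One comparison comes first: going from B3LYP-D3(BJ)/def2-SVP to B3LYP-D3(BJ)/6-31G(d)//B3LYP-D3(BJ)/def2-SVP, in electronic energy in the gas phase, moves the barrier, counted from the reactant at its lowest located minimum, by 0.2 kcal/mol, which counts as about the same. Then the other: going from B3LYP-D3(BJ)/def2-SVP to B3LYP-D3(BJ)/def2-TZVP//B3LYP-D3(BJ)/def2-SVP, in electronic energy in the gas phase, lowers the barrier, counted from the reactant at its lowest located minimum, by 1.2 kcal/mol.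

Last, where the step leads. The path ends with a reaction energy in electronic energy between the minima at the two ends of the path at ωB97M-V/def2-TZVP//B3LYP-D3(BJ)/def2-SVP in the gas phase that comes to 4.9 kcal/mol. The calculation also has a reaction energy in electronic energy between the minima at the two ends of the path at B3LYP-D3(BJ)/def2-SVP in the gas phase that comes to 4.4 kcal/mol. The separate molecules show a reaction energy in electronic energy between the separate, relaxed molecules of the two sides at ωB97M-V/def2-TZVP//B3LYP-D3(BJ)/def2-SVP in the gas phase that comes to 5.0 kcal/mol. The blind forecast of -2.0 kcal/mol for the reaction energy in electronic energy between the separate, relaxed molecules of the two sides at ωB97M-V/def2-TZVP//B3LYP-D3(BJ)/def2-SVP in the gas phase came out 7.0 kcal/mol too low.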